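`C[C:3]([CH:7]=[CH2:1])=[CH2:2].O=C1OCC[C:5]1=[CH2:4]`

Two bonds have to be made: C1-C4 forms and C2-C5 forms. Nothing is broken outright. Let me place the atoms. The diene is `C[C:3]([CH:7]=[CH2:1])=[CH2:2]`. Its chain runs C1, C7, C3, C2, and the methyl group stands on C3. The other molecule is `O=C1OCC[C:5]1=[CH2:4]`. Its methylene end is C4, and C5 is a ring carbon next to the carbonyl group of the lactone.

Now the bookkeeping. C1-C7 drops to a single bond. C3-C2 drops to a single bond. C4-C5 drops to a single bond. C7-C3 rises to a double bond. The product is `C[C:3]1=[CH:7][CH2:1][CH2:4][C@@:5]2(CCOC2=O)[CH2:2]1`. C5 now belongs to both rings, so the product is a spiro compound.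

At the saddle point the reacting atoms C1, C7, C3, C2, C5 and C4 form a ring of six atoms, and the approach is exo. The saddle point and the minima on both sides were optimised at B3LYP-D3(BJ)/def2-SVP. Every other level is a single point on those structures.

What is open? How high is the barrier at the geometry's own level? What does each of the other levels give for it? What does the step release?

I need a convention before any energy: unless something else is named, an energy here is an electronic energy at B3LYP-D3(BJ)/def2-SVP in the gas phase, and a barrier is counted from the separated molecules.

Barriers come next. As computed, the barrier in electronic energy above the separated molecules in the gas phase, always with the saddle point and the minima on both sides as optimised at B3LYP-D3(BJ)/def2-SVP, comes to 11.1 kcal/mol at B3LYP-D3(BJ)/def2-SVP, 14.8 kcal/mol at B3LYP-D3(BJ)/def2-TZVP and 13.6 kcal/mol at M06-2X/6-31G(d).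

Now the reaction energies, taken in that order of levels. The geometry's own level yields a reaction energy of -47.5 kcal/mol in electronic energy between the separate, relaxed molecules of the two sides at B3LYP-D3(BJ)/def2-SVP in the gas phase. With the other basis set I find a reaction energy of -39.6 kcal/mol in electronic energy between the separate, relaxed molecules of the two sides at B3LYP-D3(BJ)/def2-TZVP//B3LYP-D3(BJ)/def2-SVP in the gas phase. The remaining single point comes out as a reaction energy of -52.9 kcal/mol in electronic energy between the separate, relaxed molecules of the two sides at M06-2X/6-31G(d)//B3LYP-D3(BJ)/def2-SVP in the gas phase.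

Only the shifts in the barrier remain. Set against B3LYP-D3(BJ)/def2-SVP, B3LYP-D3(BJ)/def2-TZVP//B3LYP-D3(BJ)/def2-SVP raises the barrier, counted from the separated molecules, by 3.7 kcal/mol, both in electronic energy in the gas phase. Set against B3LYP-D3(BJ)/def2-SVP, M06-2X/6-31G(d)//B3LYP-D3(BJ)/def2-SVP raises the barrier, counted from the separated molecules, by 2.5 kcal/mol, both in electronic energy in the gas phase. Outside that comparison, ωB97M-V/def2-TZVP, which benchmarks usually find more accurate, gives this step a barrier of 17.9 kcal/mol and a reaction energy of -48.5 kcal/mol on the same geometries.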